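Faced with `C1(=N/OC)/CN(c2nc3n(C4CC4)cc(C(O)=O)c(c3cc2F)=O)CC[C@@H]1[N:3](C1CC1)CCC[CH2:7][Br:8]>>O=c1c2cc(F)c(N3C/C(=N\OC)[C@@H]([N+:3]4([CH2:7]CCC4)C4CC4)CC3)nc2n(cc1C(=O)O)C1CC1.[Br-:8]`, the forecaster thought of charge: a neutral molecule would separate charge as it reacts. In kind, the step is a cyclisation in which an amine drives out bromide from its own chain.

Reading the drawing for myself: in the reactant, N3 bears a cyclopropyl group, a ring carbon next to the oxime ether carbon, and a four-carbon chain with C7 as its terminal carbon, bonded to Br8. N3-C7 forms and C7-Br8 breaks. The product carries a new five-membered ring around a positive nitrogen, with bromide beside it.

Back to the forecast. Only the attraction between the nascent ammonium centre and the departing bromide should offset the cost of separating charge in the gas phase. The acid part was thought to be too remote to help much. Ring closure should help, since only a few chain rotors would freeze and no bimolecular penalty would apply. The forecaster reasoned that the short tether would bend the angle at C7 away from straight at some cost. The forecaster judged N3 a moderate nucleophile because its cyclopropyl group would lower its basicity. Bromide should be a good leaving group, and alkyl substitution on nitrogen should stabilize the positive charge in the gas phase. The forecaster balanced these factors into one figure for the barrier. The forecaster pictured the carbon-bromine bond as substantially stretched at the saddle point. The forming nitrogen-carbon bond should be fairly advanced there, but well longer than its final length.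

Now the calculation. Both geometries and energies are those of a neural network potential named OrbMol v2. For everything below, barriers start from the minimum on the reactant side, in gas-phase free energy (Grimme's treatment of low modes, 1 atm and 298 K).

The calculation gives this ring closure a barrier that comes to 27.5 kcal/mol. The blind forecast of 25.0 kcal/mol for the barrier proved 2.5 kcal/mol too low. Next comes a 7.9 kcal/mol reaction energy between the path's two minima, where the products stay together as an ion pair. The barrier belongs to one starting conformer.

On to the geometry. The bond orders are Wiberg's, by GFN2-xTB.

For the bond that breaks, the optimised structure shows C7-Br8 of length 1.95 Å at the reactant end, and beside it stands C7-Br8 at 2.57 Å at the transition state. The guess of 2.55 Å for C7-Br8 turned out 0.02 Å too short. The same bond carries a C7-Br8 bond order of 0.51.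

Turning to the new bond, the computed structure has N3-C7 at 1.53 Å at the path's end. Beside that stand an N3-C7 bond order of 0.35 at the saddle point and N3-C7 at 2.02 Å at the saddle. The forecast of 2.05 Å for N3-C7 ended up 0.03 Å too long. The potential mimics ωB97M-V with def2-TZVPD. The reaction energy is uphill only because nothing solvates the ions in the gas phase: in a polar solvent such a ring closure runs downhill, to the ammonium salt.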